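Put yourself where the forecaster stood. What could it see? The structures, the bonds that change, the level and the medium. What stayed hidden? Every number of the calculation. This is the reaction it had in front of it: `C[CH:1]=[N+:8]=[N-:4].CC(C)[C:6]#[CH:5]>>CC(C)[C:6]1=[CH:5][C@H:1](C)[N:8]=[N:4]1`.

As drawn, from left to right, this step is a 1,3-dipolar cycloaddition of a diazo compound to an alkyne. Partner A is `C[CH:1]=[N+:8]=[N-:4]`, which bears C1, N4 and N8, and partner B is `[CH:5]#[C:6]C(C)C`, which bears C5 and C6. Read the labels with me. C1, N8 and N4 make up the diazo chain, and C1 carries a methyl group. C5 is the terminal carbon of the alkyne, and C6 bears the isopropyl group. Two bonds form, C1-C5 and N4-C6, and the ring of the product holds five atoms.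

Now think along with the forecaster. The forecaster judged both partners to be unactivated, with only an alkyl group on partner B. It reasoned that the occupied orbital of partner A would meet the unoccupied orbital of partner B across a large gap, and that the barrier should pay for that gap. It argued that the step would release a great deal of energy, and that such a step should pass through an early transition state with long forming bonds. What about the two forming bonds? The forecaster expected C1-C5 to be the shorter of them and N4-C6 the longer. It reasoned that C1 would be the nucleophilic end of the dipole and C5 the more accessible and, probably mistakenly, the more electrophilic site (an alkyl group usually makes the terminal carbon of an alkyne the more nucleophilic one), and that the isopropyl group on C6 should make the approach of N4 reluctant.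

Now you can open the calculation. The setting, unless another is named: enthalpy, B3LYP-D3(BJ)/def2-TZVP//B3LYP-D3(BJ)/def2-SVP, the gas phase, with a barrier measured from the separated molecules. Begin with the orbitals of the two partners. Partner A has the HOMO of partner A at -5.7 eV at B3LYP-D3(BJ)/def2-SVP and the LUMO of partner A at -1.2 eV at B3LYP-D3(BJ)/def2-SVP. Partner B has the HOMO of partner B at -7.3 eV at B3LYP-D3(BJ)/def2-SVP and the LUMO of partner B at 1.0 eV at B3LYP-D3(BJ)/def2-SVP. The gap from the HOMO of partner A to the LUMO of partner B at B3LYP-D3(BJ)/def2-SVP, 6.7 eV, is larger than the gap from the HOMO of partner B to the LUMO of partner A at B3LYP-D3(BJ)/def2-SVP, 6.1 eV.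

Is there a saddle point between the two sides? The optimised structure has a single imaginary frequency of 461i cm-1, and the path runs in one stage. What moves in that mode? C1-C5 makes up 66% of the stretching of the two forming bonds in the imaginary mode, and N4-C6 makes up 34% of the stretching of the two forming bonds in the imaginary mode.

What does the climb cost? The 15.5 kcal/mol of electronic energy to distort partner A, the 8.3 kcal/mol of electronic energy to distort partner B and the electronic interaction energy of -12.5 kcal/mol between them add up to the barrier of 11.3 kcal/mol in electronic energy above the separated molecules at B3LYP-D3(BJ)/def2-SVP in the gas phase. And the height that you came for? The calculation arrives at a barrier that comes to 13.9 kcal/mol above the separated molecules, in enthalpy at B3LYP-D3(BJ)/def2-TZVP//B3LYP-D3(BJ)/def2-SVP in the gas phase. The blind forecast of 18.5 kcal/mol for the barrier in enthalpy above the separated molecules at B3LYP-D3(BJ)/def2-TZVP//B3LYP-D3(BJ)/def2-SVP in the gas phase lies 4.6 kcal/mol over the calculated value. Over the whole step you get a reaction energy of -48.5 kcal/mol between the separate, relaxed molecules of the two sides, in enthalpy at B3LYP-D3(BJ)/def2-TZVP//B3LYP-D3(BJ)/def2-SVP in the gas phase.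

Turn now to the geometry of the saddle point. It has C1-C5 at 2.24 Å at the transition state. The forecast of 2.22 Å for C1-C5 is 0.02 Å shorter than the calculated value and counts as a hit. The other forming bond comes in with N4-C6 at 2.39 Å. The forecast of 2.52 Å for N4-C6 is 0.13 Å longer than the calculated value and counts as a hit. Where do those two bonds end up? The path closes with C1-C5 at 1.49 Å at the product end of the path and N4-C6 at 1.44 Å.

For the last question you need a convention: charges are IAO charges and bond orders are Wiberg bond orders in the IAO basis, at B3LYP-D3(BJ)/def2-SVP. The forming bonds show a C1-C5 bond order of 0.30 at the transition state and an N4-C6 bond order of 0.22. The bonds of the old skeleton stand at a C1-N8 bond order of 1.31, a C5-C6 bond order of 2.59 and an N8-N4 bond order of 2.28. And the charge between the partners? Partner A has given up 0.09 e of charge at the transition state, and partner B has taken up 0.09 e of charge at the transition state. How far have the new bonds come? C1-C5 has made 29% of its change in bond order at the transition state, and N4-C6 has made 21% of its change in bond order. On average the two forming bonds stand at 25% of their change in bond order. The blind forecast that the transition state would be early holds: the saddle point is early. B3LYP-D3(BJ)/def2-TZVP puts this step's reaction energy too high: on the same geometries ωB97M-V/def2-TZVP gives -56.2 kcal/mol in enthalpy.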